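Bonds to settle from `COC(=O)[C:9](/[CH:4]=[N:3]/C1CCCC1)=[N+:2]=[N-:5]>>COC(=O)[c:9]1[cH:4][n:3](C2CCCC2)[n:5][n:2]1`: N3-N5 has to be made, and as drawn no bond has to break outright. As drawn, from left to right, this step is a ring closure of an alpha-diazoimine to a 1,2,3-triazole. The reactant is one open chain. C9 carries three things: the methyl ester group, the diazo group and C4. In the diazo group C9 is double-bonded to N2, which carries the formal plus charge, and N2 is double-bonded to the terminal N5, which carries the formal minus charge. C4 bears one hydrogen and is double-bonded to N3, the imine nitrogen. N3 holds the cyclopentyl group, whose own ring of five carbons takes no part in the changes. Walking along the chain from N5 gives N2, C9, C4 and then N3, so N5 and N3 are the two ends of a five-atom stretch, and the one new bond, N3-N5, joins them. Three other bonds change their order. C4-C9, a single bond in the reactant, gains double-bond character. N3-C4, the imine double bond, drops to a single bond in the Kekulé drawing of the ring. N2-C9 likewise drops from a double to a single bond, while N2-N5 is drawn double in the reactant and stays double in the Kekulé drawing of the product. What is new in the product is the five-membered ring of C9, C4, N3, N5 and N2, with no formal charges left on N2 and N5. N3 now bears N5 as well as the cyclopentyl group and C4, while C4 keeps its hydrogen and C9 keeps the methyl ester group. Counted from the reactant at its lowest located minimum: electronic energies, gas phase, geometries from B3LYP-D3(BJ)/def2-SVP throughout. This step's barrier is 6.6 kcal/mol at B3LYP-D3(BJ)/def2-SVP and 7.7 kcal/mol at B3LYP-D3(BJ)/def2-TZVP: it moves by +1.1 kcal/mol. The 64 steps of its class computed alike show +1.0 kcal/mol in the median for that change, eight of ten between +0.4 kcal/mol and +1.3 kcal/mol: this step lies inside that span. In eight of ten or more of these steps the class's median, added to the barrier at B3LYP-D3(BJ)/def2-SVP, gave the barrier at B3LYP-D3(BJ)/def2-TZVP to within 0.6 kcal/mol: on a next step of the class computed alike allow for that much. For this step too the sum came within the allowance: 7.6 kcal/mol, 0.1 kcal/mol from its barrier at B3LYP-D3(BJ)/def2-TZVP.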